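Which bonds are made and broken in `COC(=O)[C:5]1=[CH:8][CH:1]=[CH:4][S:3][C:6]1(C)C>>COC(=O)[C:5](/[CH:8]=[CH:1]\[CH:4]=[S:3])=[C:6](C)C`? S3-C6 breaks, and no two atoms that stand apart on the left end up joined on the right. The step drawn here, read from left to right, is a six-electron ring opening of a 2H-thiopyran, in which the bond from sulfur to the saturated ring carbon breaks, to an open-chain thiocarbonyl compound with a cis middle double bond.

What do you have on the left? You have a ring of six atoms, with S3 joined to C4 and C6, and with two drawn double bonds, C5-C8 and C1-C4. C6 is the saturated carbon, and it bears two methyl groups. C5 bears the methyl ester group. C8, C1 and C4 bear one hydrogen each, and S3 carries nothing beyond its two ring bonds.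

And the other ring bonds, what becomes of them? Take them in turn, starting at C6. C6-C5 rises to a double bond. C5-C8 drops to a single bond. C8-C1 rises to a double bond. C1-C4 drops to a single bond. S3-C4 rises to a double bond.

What is new on the right, then? You have an open chain. S3 ends that chain, joined to C4 alone, and C6 bears its two methyl groups and is doubly bonded to C5.

In the steps of this class one molecule passes through the saddle point; either barrier is a height above the reactant at its lowest located minimum; energies, harmonic frequencies and geometries are from B3LYP-D3(BJ)/def2-SVP, the gas ideal, 1 atm, 298.15 K. To the electronic barrier are added the changes in zero-point energy and thermal enthalpy and the entropy term, which is minus the temperature times the change in entropy. This step's barrier is 22.8 kcal/mol in electronic energy and 21.3 kcal/mol in free energy: a correction of -1.5 kcal/mol. Taken alone the entropy term amounts to -0.2 kcal/mol; with one molecule, translation is kept and rotation nearly so, and what changes is vibration. Four in five of 290 counted steps of the class show a correction from -2.0 kcal/mol to -1.2 kcal/mol, median -1.6 kcal/mol; this step's correction lies inside that range. With 1.6 kcal/mol taken off, the electronic barrier met the barrier in free energy within 0.4 kcal/mol in at least four of five counted steps; the same serves for a further step of the class. Tried on this step: 22.8 kcal/mol with 1.6 kcal/mol taken off comes to 21.2 kcal/mol; the calculation gives 21.3 kcal/mol: 0.1 kcal/mol off, inside the margin.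

How often such an estimate holds was counted on some computed cases of the class; for further cases it may hold less often.

With the geometries unchanged, a better level, ωB97M-V/def2-TZVP, gives this step an electronic barrier of 29.8 kcal/mol.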